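`O=[C:3]=[CH2:7].CCO[CH:6]=[CH2:4]`

Start with C7-C4 and C3-C6, the two bonds that have to be made, and read them off the reaction: `O=[C:3]=[CH2:7].CCO[CH:6]=[CH2:4]>>CCO[C@@H:6]1[C:3](=O)[CH2:7][CH2:4]1`. As drawn, from left to right, this step is a [2+2] cycloaddition of a ketene with an alkene to a cyclobutanone. What are the two molecules? The left-hand partner, `O=[C:3]=[CH2:7]`, is ketene itself: C3 is the central carbon, doubly bonded to oxygen on one side and to C7 on the other, and C7 is a methylene end carrying two hydrogens. The right-hand partner, `CCO[CH:6]=[CH2:4]`, is ethyl vinyl ether: C6 carries the ethoxy group and one hydrogen, and C4 is a methylene end, joined to C6 by a double bond. What happens to the two carbon-carbon double bonds? C7-C3 drops to a single bond, and C6-C4 drops to a single bond. What is new in `CCO[C@H:6]1[CH2:4][CH2:7][C:3]1=O`? It has a four-membered ring of C3, C7, C4 and C6, in which C3 is the ketone carbon and C6, bearing the ethoxy group, is a stereocentre. Geometries from B3LYP-D3(BJ)/def2-SVP; on them electronic energies in the gas phase, barriers from the separated molecules. -5.3 kcal/mol: by so much this step's barrier moves from B3LYP/def2-SVP, 37.7 kcal/mol, to B3LYP-D3(BJ)/def2-SVP, 32.4 kcal/mol. Among the 76 steps of its class computed alike the median move is -6.1 kcal/mol; between -7.0 kcal/mol and -5.2 kcal/mol lie eight of ten: this step lies inside that span. Take the barrier at B3LYP/def2-SVP of a next step computed alike and add the median of its class; the barrier at B3LYP-D3(BJ)/def2-SVP should lie within 0.9 kcal/mol of that: it held in eight of ten or more of these steps. This step's own barriers, 37.7 kcal/mol at B3LYP/def2-SVP and 32.4 kcal/mol at B3LYP-D3(BJ)/def2-SVP, differ by 5.3 kcal/mol; the class's median added gives a sum of 31.6 kcal/mol, 0.8 kcal/mol away: within the allowance. This step is one of the 76 steps counted.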